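`C[C:6](=O)[C@:5]1(C)[CH:1]=[CH:8][C:2](C)=[CH:3]1`

The reactant is built on a five-membered carbon ring. C5 carries an acetyl group, whose carbonyl carbon is C6, and a methyl group; its ring neighbour C3 carries a hydrogen, and C2 beside C3 carries a methyl group. The step as drawn is `C[C:6](=O)[C@:5]1(C)[CH:1]=[CH:8][C:2](C)=[CH:3]1>>C[C:6](=O)[C@@H:3]1[C:5](C)=[CH:1][CH:8]=[C:2]1C`. As drawn, from left to right, this step is a [1,5]-sigmatropic shift of an acyl group around a cyclopentadiene ring. C6-C5 breaks and C6-C3 forms. C5-C1 rises to a double bond, and C2-C8 rises to a double bond. C3-C2 drops to a single bond, and C8-C1 drops to a single bond. In the product the acetyl group stands on C3 beside its hydrogen, and C5 keeps its methyl group.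

The forecaster reasoned that an acyl group should be a good migrating group. It reasoned that the carbonyl carbon could interact with the diene ends through its empty pi orbital. The forecaster judged the cyclic array around the ring to be compact. It expected a barrier below that of a hydrogen shift across the same ring. For the reaction energy, the forecaster reasoned that the reactant would pay for holding two groups on one carbon. It expected relief from this in the product, and it expected a more substituted conjugated diene to help as well. The forecaster concluded that the step should release energy.

How high is the barrier? What follows is electronic energy at ωB97M-V/def2-TZVP on geometries from B3LYP-D3(BJ)/def2-SVP in the gas phase wherever nothing else is named, with each barrier counted from the reactant at its lowest located minimum. The calculation finds a 30.0 kcal/mol barrier in electronic energy above the reactant at its lowest located minimum at ωB97M-V/def2-TZVP//B3LYP-D3(BJ)/def2-SVP in the gas phase. The blind forecast of 22.0 kcal/mol for the barrier in electronic energy above the reactant at its lowest located minimum at ωB97M-V/def2-TZVP//B3LYP-D3(BJ)/def2-SVP in the gas phase came out 8.0 kcal/mol too low.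

Zero-point energy is the vibrational energy that a molecule keeps even in its lowest vibrational state. With this term the step shows a 28.8 kcal/mol barrier in electronic energy with zero-point energy above the reactant at its lowest located minimum at ωB97M-V/def2-TZVP//B3LYP-D3(BJ)/def2-SVP in the gas phase. The enthalpy counterpart is a 28.7 kcal/mol barrier in enthalpy above the reactant at its lowest located minimum at ωB97M-V/def2-TZVP//B3LYP-D3(BJ)/def2-SVP in the gas phase. The step then has a 29.1 kcal/mol barrier in free energy (harmonic, 1 atm) above the reactant at its lowest located minimum at ωB97M-V/def2-TZVP//B3LYP-D3(BJ)/def2-SVP in the gas phase. Treating the low modes separately yields a 28.8 kcal/mol barrier in free energy (low modes after Grimme, 1 atm) above the reactant at its lowest located minimum at ωB97M-V/def2-TZVP//B3LYP-D3(BJ)/def2-SVP in the gas phase. With the other standard state, the harmonic route has a 29.1 kcal/mol barrier in free energy (harmonic, 1 M) above the reactant at its lowest located minimum at ωB97M-V/def2-TZVP//B3LYP-D3(BJ)/def2-SVP in the gas phase. The low-mode route there has a 28.8 kcal/mol barrier in free energy (low modes after Grimme, 1 M) above the reactant at its lowest located minimum at ωB97M-V/def2-TZVP//B3LYP-D3(BJ)/def2-SVP in the gas phase.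

The same saddle point can also be viewed through other levels of theory. On the geometries optimised at B3LYP-D3(BJ)/def2-SVP, the saddle point's and those of the minima on both sides, the barrier in electronic energy above the reactant at its lowest located minimum in the gas phase comes to 26.7 kcal/mol at B3LYP-D3(BJ)/def2-SVP, 26.7 kcal/mol at B3LYP/6-31G(d), 27.2 kcal/mol at B3LYP-D3(BJ)/def2-TZVP, 25.7 kcal/mol at PBE0-D3(BJ)/def2-SVP and 30.0 kcal/mol at ωB97M-V/def2-TZVP. Against the level of the geometries themselves, going from B3LYP-D3(BJ)/def2-SVP to B3LYP/6-31G(d)//B3LYP-D3(BJ)/def2-SVP, in electronic energy in the gas phase, moves the barrier, counted from the reactant at its lowest located minimum, by 0.0 kcal/mol, which counts as about the same. In the same comparison, going from B3LYP-D3(BJ)/def2-SVP to B3LYP-D3(BJ)/def2-TZVP//B3LYP-D3(BJ)/def2-SVP, in electronic energy in the gas phase, moves the barrier, counted from the reactant at its lowest located minimum, by 0.5 kcal/mol, which counts as about the same. The last entry of that comparison is this: going from B3LYP-D3(BJ)/def2-SVP to PBE0-D3(BJ)/def2-SVP//B3LYP-D3(BJ)/def2-SVP, in electronic energy in the gas phase, moves the barrier, counted from the reactant at its lowest located minimum, by 1.0 kcal/mol, which counts as about the same.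

Where does the step lead? The path ends with a reaction energy of -2.0 kcal/mol in electronic energy between the minima at the two ends of the path at ωB97M-V/def2-TZVP//B3LYP-D3(BJ)/def2-SVP in the gas phase. The geometry calculation has a reaction energy of -3.9 kcal/mol in electronic energy between the minima at the two ends of the path at B3LYP-D3(BJ)/def2-SVP in the gas phase. The shift shows a reaction energy of -2.1 kcal/mol in electronic energy between the separate, relaxed molecules of the two sides at ωB97M-V/def2-TZVP//B3LYP-D3(BJ)/def2-SVP in the gas phase. The blind forecast of -5.0 kcal/mol for the reaction energy in electronic energy between the separate, relaxed molecules of the two sides at ωB97M-V/def2-TZVP//B3LYP-D3(BJ)/def2-SVP in the gas phase came out 2.9 kcal/mol too low.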